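Put yourself where the forecaster stood. It could see the structures and the bonds that change, and it could see no number from the calculation. So you start as it did, with the step as drawn: `c12cccc(F)c1C[N:5](C(C)(CCc1cc(c(O)cc1)OC(C)C)C)C2.CNC([CH2:3][Cl:4])=O>>CNC(=O)[CH2:3][N@@+:5]1(C(C)(C)CCc2ccc(O)c(OC(C)C)c2)Cc2cccc(F)c2C1.[Cl-:4]`

The drawing shows a halide displacement at carbon by a tertiary amine.

What can you read off the drawing? The substrate holds a five-membered ring fused to a fluorinated benzene ring. N5 is a member of that ring, and its third substituent is a carbon bearing two methyl groups. In the chloroacetamide, C3 is bonded to Cl4 and to the amide carbonyl carbon. N5-C3 forms and C3-Cl4 breaks. On the right of the arrow, N5 is bonded to four carbons and bears a formal positive charge, and Cl4 stands alone as chloride.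

What would somebody expect from this alone? The forecaster reasoned that the separation of charge between cation and anion would drive up the barrier. It thought the carbonyl next to C3 should lower the cost of substitution. It reasoned that the two methyl groups near N5 should hinder the approach. The forecaster reasoned that the electronic barrier would need a further free-energy cost for bringing two separate molecules together. And the bonds? The forecaster reasoned that chloride would have to be substantially ionised before the energy turned over, so C3-Cl4 should be stretched well past its normal length. It expected N5-C3 to be somewhat longer than for a small amine, because the groups on N5 should keep C3 at a distance.

Now you can open the calculation. Both energies and geometries were obtained with OrbMol v2, which is a neural network potential. The measure is gas-phase free energy (1 atm, 298 K, low modes treated after Grimme), from the isolated molecules, save where noted.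

How high is the climb? The computation finds a 40.7 kcal/mol barrier. The blind guess of 33.0 kcal/mol for the barrier came out 7.7 kcal/mol too low. One starting conformer lies behind the barrier.

Next, what do the two bonds look like? Wiberg bond orders and charges are those of GFN2-xTB.

Take the bond that forms, N5-C3. On the product side you find N5-C3 at 1.52 Å at the product end of the path. The saddle point has a bond order of 0.41 for N5-C3 in the transition state, together with N5-C3 of length 2.00 Å in the transition structure. The guess of 2.00 Å for N5-C3 turned out right to the printed digit.

Then turn to the bond that breaks, C3-Cl4. On the reactant side you find C3-Cl4 of length 1.79 Å at the start of the path. The saddle point has a bond order of 0.44 for C3-Cl4 at the saddle, together with a C3-Cl4 length of 2.38 Å at the saddle point. The guess of 2.40 Å for C3-Cl4 came out 0.02 Å too long. The potential approximates ωB97M-V in def2-TZVPD.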